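One bond has to be made and one broken in `CO[C:3](=[CH2:2])[O:1][CH2:6][C:4](c1ccc(O)cc1)=[CH2:9]>>CO[C:3]([CH2:2][CH2:9][C:4](c1ccc(O)cc1)=[CH2:6])=[O:1]`: C2-C9 forms and O1-C6 breaks. As drawn, from left to right, this step is a Claisen-type [3,3]-sigmatropic rearrangement of an allyl vinyl or allyl aryl ether, sulfide or amine.

What stands at the reacting atoms of the reactant? In `[CH2:2]=[C:3](OC)[O:1][CH2:6][C:4](=[CH2:9])c1ccc(O)cc1`, C3 carries a methoxy group, a double bond to the methylene carbon C2 and a single bond to O1. O1 is the ether oxygen that links C3 to the methylene carbon C6. C6 is bonded to C4, and C4 carries a para-hydroxyphenyl group and a double bond to the methylene carbon C9.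

How do the remaining bonds between these atoms change? On one side of the broken bond, C3-O1 rises to a double bond and C2-C3 drops to a single bond. On the other side, C6-C4 rises to a double bond and C4-C9 drops to a single bond.

What does the product look like? In `[CH2:6]=[C:4]([CH2:9][CH2:2][C:3](=[O:1])OC)c1ccc(O)cc1`, C3 is the carbonyl carbon of a methyl ester, and O1 is its carbonyl oxygen. A chain of two methylene carbons, C2 and C9, joins this ester carbon to C4. C6 is the methylene end of the alkene at C4.

What shape do the reacting atoms take at the saddle point? There they form a ring of six atoms, and the ring is a chair.

As its zero a barrier has the reactant at its lowest located minimum; a solvent model enters by single points alone, on the geometries optimised in the gas phase; the barriers told here are electronic energies, all at B3LYP-D3(BJ)/def2-SVP. This step's barrier is 19.0 kcal/mol in the gas phase and 18.9 kcal/mol in a conductor-like polarizable continuum model of toluene, and the shift is -0.1 kcal/mol. Taking the 2,229 counted steps of the class together, the shift of the barrier has -0.6 kcal/mol as its median and -1.1 kcal/mol to -0.1 kcal/mol as the span of eight in ten; this step is one of the counted; it lies at the upper edge of that span. Turning to a further step of this class, take 0.6 kcal/mol off its barrier in the gas phase to estimate the one in the conductor-like model of toluene; the margin that goes with the estimate is 0.5 kcal/mol, the farthest that the span runs from its median; the margin is as wide as the shift scatters in the class and says nothing of a model's accuracy; at 0.5 kcal/mol the margin is over half of the median's 0.6 kcal/mol: the rule says which way the barrier shifts rather than how far. Taking this step as the case, 19.0 kcal/mol less 0.6 kcal/mol is 18.4 kcal/mol; computed in the conductor-like model of toluene, the barrier is 18.9 kcal/mol, a distance of 0.5 kcal/mol, inside the margin; the barrier in the gas phase, left as it is, lies 0.1 kcal/mol from the value computed in the conductor-like model of toluene: nearer than the rule's estimate.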